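Six reacting atoms form the ring in which the bonds change in `COC(=O)[C:6]([C:2](C)=[CH2:1])=[CH2:4].FC(F)C[CH:7]=[O:9]>>COC(=O)[C:6]1=[C:2](C)[CH2:1][O:9][C@@H:7](CC(F)F)[CH2:4]1`. As drawn, from left to right, this step is a hetero-Diels-Alder reaction of a diene with a heterodienophile. Which atoms make up that ring? C1, C2, C6 and C4 come from the one molecule, C7 and O9 from the other. The drawing demands two new bonds: C4-C7 forms and C1-O9 forms. C6-C2 rises to a double bond, C4-C6 drops to a single bond, C2-C1 drops to a single bond, and C7-O9 drops to a single bond. The transition state is endo.

A sceptic stops at the phrase "the barrier". There is one saddle point here, but how many numbers belong to it? Which kind of energy is meant, and from which zero is it counted? Start with the convention. What follows is electronic energy at ωB97M-V/def2-TZVP on geometries from B3LYP-D3(BJ)/def2-SVP in the gas phase, with each barrier counted from the separated molecules, wherever nothing else is named. For this saddle point the calculation finds a 22.7 kcal/mol barrier at ωB97M-V/def2-TZVP//B3LYP-D3(BJ)/def2-SVP in the gas phase, in electronic energy, above the separated molecules.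

What does that figure leave out? Zero-point energy is the vibrational energy that a molecule keeps even in its ground state. With that term included, the saddle point carries a 24.8 kcal/mol barrier at ωB97M-V/def2-TZVP//B3LYP-D3(BJ)/def2-SVP in the gas phase, in electronic energy with zero-point energy, above the separated molecules. Enthalpy is the next kind to test, and here the count stands at a 23.9 kcal/mol barrier at ωB97M-V/def2-TZVP//B3LYP-D3(BJ)/def2-SVP in the gas phase, in enthalpy, above the separated molecules. Free energy comes next, with a 39.4 kcal/mol barrier at ωB97M-V/def2-TZVP//B3LYP-D3(BJ)/def2-SVP in the gas phase, in free energy (harmonic, 1 atm), above the separated molecules. Does the treatment of the low modes matter? A second treatment of them gives a 39.5 kcal/mol barrier at ωB97M-V/def2-TZVP//B3LYP-D3(BJ)/def2-SVP in the gas phase, in free energy (low modes after Grimme, 1 atm), above the separated molecules. And the standard state? Its change brings a 37.5 kcal/mol barrier at ωB97M-V/def2-TZVP//B3LYP-D3(BJ)/def2-SVP in the gas phase, in free energy (harmonic, 1 M), above the separated molecules. With the second treatment of the low modes, the same change brings a 37.6 kcal/mol barrier at ωB97M-V/def2-TZVP//B3LYP-D3(BJ)/def2-SVP in the gas phase, in free energy (low modes after Grimme, 1 M), above the separated molecules.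

All of this has been counted from the separated molecules. Must the count begin there? The two partners also form a complex at the reactant end of the path, and that minimum is a zero of its own. How far apart do the two zeros lie? Counted from the complex of the two partners the barrier in electronic energy at B3LYP-D3(BJ)/def2-SVP in the gas phase is 10.5 kcal/mol higher than counted from the separated molecules. One caution: in a basis of this size each partner borrows the other's basis functions once the two are close, which lowers the complex and the transition state by a few kcal/mol against the separated molecules (basis-set superposition). What remains of the figures once the complex is the zero? The electronic count comes to a 30.2 kcal/mol barrier at ωB97M-V/def2-TZVP//B3LYP-D3(BJ)/def2-SVP in the gas phase, in electronic energy, above the complex of the two partners. From the same zero, free energy brings a 34.7 kcal/mol barrier at ωB97M-V/def2-TZVP//B3LYP-D3(BJ)/def2-SVP in the gas phase, in free energy (harmonic, 1 atm), above the complex of the two partners.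

Where does the step lead? The path closes with a reaction energy of -21.9 kcal/mol at ωB97M-V/def2-TZVP//B3LYP-D3(BJ)/def2-SVP in the gas phase, in electronic energy, between the minima at the two ends of the path. It also shows a reaction energy of -20.4 kcal/mol at B3LYP-D3(BJ)/def2-SVP in the gas phase, in electronic energy, between the minima at the two ends of the path.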